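The question is which bonds change in the step `Fc1cc(F)cc([C:8]#[N+:6][N-:5][CH:2]=[CH2:7])c1>>Fc1cc(F)cc([C:8]2=[N:6][N:5]=[CH:2][CH2:7]2)c1` and how high its barrier stands. As drawn, from left to right, this step is a 1,5-electrocyclisation of an N-vinyl nitrile imine.

One bond has to be made, C8-C7, and none has to be broken outright; the remaining drawn changes are changes of bond order, on C8-N6, N5-C2 and C2-C7. The reactant holds a chain of five atoms, in the sequence C8, N6, N5, C2, C7. C8 carries no hydrogen: its one substituent is a phenyl ring with a fluorine atom at each meta position, and a triple bond joins it to N6. N6 bears the formal positive charge and is linked by a single bond to N5, which bears the formal negative charge. Neither nitrogen carries a hydrogen or any substituent outside the chain. N5 holds the vinyl group through C2, which bears one hydrogen and is double-bonded to C7, the methylene end of the chain. The two ends of the chain are C8 and C7, and these are the atoms that must join. As C8-C7 forms, C8-N6 drops to a double bond, N5-C2 rises to a double bond and C2-C7 drops to a single bond. The phenyl ring and its fluorine atoms take part in none of these changes. What is new in the product `Fc1cc(F)cc([C:8]2=[N:6][N:5]=[CH:2][CH2:7]2)c1` is a five-membered ring of three carbons and two adjacent nitrogens, free of formal charges. C8 now bears the phenyl ring, a double bond to N6 and a single bond to C7, C2 bears its hydrogen and a double bond to N5, and C7 is a methylene group between C8 and C2.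

On geometries from B3LYP-D3(BJ)/def2-SVP throughout: electronic energies in the gas phase, with barriers from the reactant at its lowest located minimum. This step's barrier is 17.9 kcal/mol at B3LYP-D3(BJ)/def2-SVP and 13.6 kcal/mol at ωB97M-V/def2-TZVP: it moves by -4.3 kcal/mol. Among the 100 steps of its class computed alike the median move is -3.4 kcal/mol; between -4.6 kcal/mol and -2.9 kcal/mol lie eight of ten: this step lies inside that span. The barrier at B3LYP-D3(BJ)/def2-SVP with the class's median added came within 1.2 kcal/mol of the barrier at ωB97M-V/def2-TZVP in eight of ten or more of these steps: allow for as much on a next step of the class. This step's own sum, 14.5 kcal/mol, misses its barrier at ωB97M-V/def2-TZVP by 0.9 kcal/mol: within the allowance; with nothing added the two barriers lie 4.3 kcal/mol apart; this step is itself among the 100 steps counted.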